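`CC(=O)/[CH:4]=[N+:3](/C)[O-:2].CC(=O)N[CH:7]=[CH2:8]>>CC(=O)N[C@@H:7]1[C@H:4](C(C)=O)[N:3](C)[O:2][CH2:8]1`

`CC(=O)/[CH:4]=[N+:3](/C)[O-:2].CCC[CH:7]=[CH2:8]>>CCC[C@@H:7]1[C@H:4](C(C)=O)[N:3](C)[O:2][CH2:8]1`

Read from left to right, both reactions drawn here are of one class: each is a 1,3-dipolar cycloaddition of a nitrone to an alkene.

Both reactions use one and the same nitrone. Its reacting atoms run O2, N3, C4: O2 bears the formal negative charge, N3 bears the formal positive charge and a methyl group, and C4 is double-bonded to N3 and carries an acetyl group. The partner in each case is an alkene with one substituent, C7 double-bonded to C8, and C8 is a bare methylene end. Two bonds form in both reactions: C4-C7 and O2-C8. C4-N3 drops to a single bond, C7-C8 drops to a single bond, and no bond breaks outright.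

The one change is the group on C7. In the acetamido member it is an acetamido group, attached through its nitrogen; in the propyl member it is a straight propyl chain. Either way, the group sits directly on a reacting atom, C7, one end of the new bond C4-C7.

Each product is a neutral five-membered ring of O2, N3, C4, C7 and C8. The methyl group stays on N3, the acetyl group on C4 and the varied group on C7, the ring neighbour of C4. C4 and C7 are stereocentres, each drawn with one configuration.

No lower barrier is named where the two lie within 1.0 kcal/mol; the two barriers have the same kind of zero: the separated molecules; every barrier below is an electronic energy at B3LYP-D3(BJ)/def2-SVP; both media use one set of geometries, optimised in the gas phase.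

The barriers in the gas phase are 10.4 kcal/mol for the acetamido member and 9.9 kcal/mol for the propyl member: 0.5 kcal/mol apart, and so too close to call.

The acetamido member comes to a barrier of 13.9 kcal/mol in a conductor-like polarizable continuum model of acetonitrile, the propyl member to one of 12.2 kcal/mol; the propyl member's is the lower by 1.7 kcal/mol.

With the change of medium the acetamido member's barrier moves by +3.5 kcal/mol and the propyl member's by +2.3 kcal/mol; the gap between the two, counted as the propyl member's barrier less the acetamido member's, changes from -0.5 kcal/mol to -1.7 kcal/mol, by 1.2 kcal/mol.

Taking the counted pairs of the class together, 348 pairs of 443 reactions, by size, the median move is 3.1 kcal/mol for a barrier and 0.5 kcal/mol for a gap, and eight gaps of ten move by 1.0 kcal/mol or less; 252 of the pairs have a gap that is called in the gas phase: in the conductor-like model of acetonitrile the order is kept in 222 of these, turned round in 2 and too close to call in 28; this pair is one of those counted.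

Where a further pair of the class comes in, the gap in the conductor-like model of acetonitrile is estimated as the gap in the gas phase, plus or minus 1.0 kcal/mol in eight cases of ten; a barrier by itself moves by 3.1 kcal/mol in the median, at least twice as far as a gap (0.5 kcal/mol); none of these numbers says how accurate the continuum model is.

With 1.2 kcal/mol, the move of this pair's gap lies beyond the allowance of 1.0 kcal/mol; too close to call in the gas phase, the pair's order is called in the conductor-like model of acetonitrile: the propyl member has the lower barrier.

How often such an estimate holds was counted on some computed cases of the class; for further cases it may hold less often.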